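Look at the ring with me before you think of any energy. The reactant is `[H]/N=C1/COCO1`, a five-membered ring with two oxygen atoms in it and an imine nitrogen hanging outside it. With labels it reads `[H]/N=C1\OC[O:6][CH2:3]1`. C3 is a methylene carbon that carries H3a and H3b. On one side it is bonded to the ring oxygen O6, on the other side to the ring carbon that bears the imine group.

What has to happen? C3-H3a breaks, C3-H3b breaks, and H3b-H3a forms, so the three reacting atoms make a ring of three at the transition state. The products are `[H][H]` and `[H]/N=C1/[C-:3]=[O+:6]CO1`. In the second of these C3 is drawn with a negative charge and O6 with a positive one, and the drawn bond C3-O6 rises to a double bond.

What would you expect from the structures alone? The forecaster reasoned that two strong bonds to hydrogen would be given up for only one new bond. It thought that the lone pair on O6 could pay back only part of that cost, so the barrier was expected to be very high. The forecaster judged that the product would be a high-energy species, so the transition state should come late. The forecaster reasoned that the two hydrogens would not be equivalent in the ring, and it expected C3-H3a to stretch first and the bond between the hydrogens to close afterwards. The forecaster pictured one continuous motion over one saddle, which should leave no resting place on the way.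

Now walk along the path. Two conventions are needed for that. For the energies, barriers are counted from the minimum at the reactant end of the path; unless something else is named they are given in electronic energy, in the gas phase, at B3LYP-D3(BJ)/def2-SVP. For the bonds, the bond orders are of Wiberg's kind, in the IAO basis.

Where do the two hydrogens stand near the start of the stretch? Watch their distance from each other and from C3: at 7% of the stretch of the path in which the bonds change the electronic energy at B3LYP-D3(BJ)/def2-SVP in the gas phase is 55.2 kcal/mol above the minimum at the reactant end of the path, with H3b-H3a at 1.40 Å (bond order 0.03), C3-H3b at 1.10 Å (0.90), C3-H3a at 1.45 Å (0.78).

Where does the top of the path lie? The calculation finds that the transition state lies at 47% of the stretch of the path in which the bonds change. On its position, the blind forecast that the transition state would be late does not hold: judged by how far the bond changes have come, the transition state is central.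

How high is that top? The calculation gives an 87.7 kcal/mol barrier in electronic energy above the minimum at the reactant end of the path at B3LYP-D3(BJ)/def2-SVP in the gas phase. On the same geometries it gives a 91.9 kcal/mol barrier in electronic energy above the minimum at the reactant end of the path at ωB97M-V/def2-TZVP//B3LYP-D3(BJ)/def2-SVP in the gas phase. As for the height, the blind forecast of 82.0 kcal/mol for the barrier in electronic energy above the minimum at the reactant end of the path at B3LYP-D3(BJ)/def2-SVP in the gas phase came out 5.7 kcal/mol too low.

Do the three bonds go one by one? Take each midpoint in turn. For the bond between the hydrogens, H3b-H3a is half changed at 48% of the stretch of the path in which the bonds change. For the two bonds to carbon, C3-H3b is half changed at 47% of that stretch, and C3-H3a is half changed at 41% of that stretch. On the sequence, the blind forecast that C3-H3a would change before H3b-H3a along the path has the numbers leaning in its favour: they put C3-H3a ahead, though not by enough on every measure for a firm call. On the number of phases, the forecast that the path would run in one stage holds: along the path the bonds change in one stage.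

Next look at the far end, where the hydrogen molecule is leaving C3: at 100% of the stretch of the path in which the bonds change the electronic energy at B3LYP-D3(BJ)/def2-SVP in the gas phase is 79.5 kcal/mol above the minimum at the reactant end of the path, with H3b-H3a at 0.77 Å (bond order 0.93), C3-H3b at 2.05 Å (0.06), C3-H3a at 2.64 Å (0.05).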